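`CC(=O)[C:2]1=[CH:7][CH2:9][N:3]=[N:8][CH2:5]1`

You start from the bonds C9-N3 and C5-N8 in the reaction as drawn: `CC(=O)[C:2]1=[CH:7][CH2:9][N:3]=[N:8][CH2:5]1>>CC(=O)[C:2]([CH:7]=[CH2:9])=[CH2:5].[N:3]#[N:8]`. The step drawn here, read from left to right, is a retro-Diels-Alder loss of dinitrogen from a 3,6-dihydropyridazine to a diene. What do you have on the left? One molecule: a six-membered ring with two adjacent nitrogen atoms joined by a double bond, and one carbon-carbon double bond. And on the right? Two molecules: an open-chain diene and dinitrogen. C9-N3 breaks, and C5-N8 breaks. Which bonds are new, then? No pair of atoms ends up bonded that was unbonded in the ring; what you find among the remaining ring bonds are changes of order. C9-C7 rises to a double bond and C2-C5 rises to a double bond, while C7-C2 drops to a single bond. N8-N3 rises from a double bond to a triple bond. C9 and C5 are methylene carbons of the ring on the left and the two methylene ends of the diene on the right. The acetyl group stands on C2, an inner carbon of the diene. The two reaction energies told here are taken between the separate, relaxed molecules of the two sides, as the product side's energy less the reactant side's; a single level serves throughout, B3LYP-D3(BJ)/def2-SVP in the gas phase, for geometries and harmonic frequencies too; in this class one molecule becomes two; each species counts as an ideal gas at 1 atm, 298.15 K. This step's reaction energy is -26.9 kcal/mol in electronic energy and -41.7 kcal/mol in free energy: a correction of -14.8 kcal/mol. One molecule ends as two, so vibration has turned into free motion: the entropy term alone comes to -12.4 kcal/mol; the rest of the correction, -2.4 kcal/mol, is zero-point energy and thermal enthalpy. Over all 8,144 computed steps in which one molecule becomes two, whatever their class, none larger than 24 non-hydrogen atoms, the median of the corrections is -15.1 kcal/mol and four in five fall between -17.1 kcal/mol and -13.3 kcal/mol; a step of an unknown class can go by this: take 15.1 kcal/mol off its electronic reaction energy, give or take 2.0 kcal/mol. That margin comes from the steps counted, most of which lose a small molecule, and does not hold for every class: many steps that split a molecule take off about 18 kcal/mol. The 345 steps counted for this class have their median correction at -14.8 kcal/mol, and four in five of the corrections lie between -15.4 kcal/mol and -14.1 kcal/mol; the step told here stands inside that range. The class's rule gives a further step's reaction energy in free energy as its electronic reaction energy less 14.8 kcal/mol, give or take 0.7 kcal/mol (how far that range reaches from its median); the margins told here describe the correction's spread, not the reaction energy's accuracy. For this step the count of molecules alone leads to -42.0 kcal/mol, the calculation to -41.7 kcal/mol: a gap of 0.3 kcal/mol, inside the count's margin of 2.0 kcal/mol. With the class's median, -26.9 kcal/mol less 14.8 kcal/mol, the estimate for this step, -41.7 kcal/mol, meets the computed value to the tenth; the nearer estimate is the class's. B3LYP-D3(BJ)/def2-SVP puts this step's electronic reaction energy too high: on the same geometries ωB97M-V/def2-TZVP gives -32.2 kcal/mol.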